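How high is the barrier of this step, and what can I carry from it to a further step of its class? Let us begin with the drawing: `O=C1CC[N+:5](=[CH2:4])[N-:2]1.CN(C)[CH:8]=[CH2:1]>>CN(C)[C@@H:8]1[CH2:4][N:5]2CCC(=O)[N:2]2[CH2:1]1`. In the first molecule, a five-membered ring holds two neighbouring nitrogens. N5 carries a formal plus charge and a double bond out of the ring to the methylene carbon C4. N2 carries a formal minus charge and is bonded to the ring's carbonyl carbon, and two ring methylene groups link that carbonyl carbon back to N5. In the alkene, C8 carries the dimethylamino group and one hydrogen, and C1 is the methylene end. As drawn, from left to right, this step is a 1,3-dipolar cycloaddition of an azomethine imine to an alkene. Two bonds form: C4-C8 joins the methylene carbon on N5 to the alkene carbon with the dimethylamino group, and N2-C1 joins the negatively charged nitrogen to the alkene's methylene end. C4-N5 drops to a single bond, and C8-C1 drops to a single bond. The new five-membered ring contains C8, C4, N5, N2 and C1 and shares the nitrogen-nitrogen bond with the old ring. Both formal charges are gone, and C8 is now a stereocentre bearing the dimethylamino group. In this class two molecules meet at the saddle point; its barriers here are measured from the separated molecules, at B3LYP-D3(BJ)/def2-SVP, on that level's own geometries and harmonic frequencies, each gas ideal at 1 atm, 298.15 K. Zero-point energy, thermal enthalpy and entropy all change on the way up; the first two changes, and minus the temperature times the third, make the electronic barrier a free energy of activation. A barrier of 27.5 kcal/mol in free energy stands beside this step's electronic barrier of 12.9 kcal/mol: the correction is +14.6 kcal/mol. Taken alone the entropy term amounts to +13.9 kcal/mol; joining two freely moving molecules into one unit at the saddle point trades translation and rotation for vibration. Among 339 steps of this class the correction runs from +14.2 kcal/mol to +16.0 kcal/mol in four cases of five, with +15.1 kcal/mol as its median; the step told here lies inside that range. The class's lesson for a further step: electronic barrier plus 15.1 kcal/mol for the barrier in free energy; a margin of 0.9 kcal/mol covered at least four in five counted steps. Here: 12.9 kcal/mol plus 15.1 kcal/mol makes 28.0 kcal/mol, against 27.5 kcal/mol computed: 0.5 kcal/mol apart, inside the margin.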